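`CO[CH:7]=[C:3]=O.CCC(C)=[C:2]=[O:8]`

C7 carries a methoxy group and a hydrogen, and it is double-bonded to C3, the carbonyl carbon of the first ketene. C2 is the carbon of the second ketene that carries O8, and its other neighbour bears one methyl and one ethyl group. The reaction as drawn is `CO[CH:7]=[C:3]=O.CCC(C)=[C:2]=[O:8]>>CC/C(C)=[C:2]1/[C@@H:7](OC)[C:3](=O)[O:8]1`. As drawn, from left to right, this step is a [2+2] cycloaddition of two ketenes to a 4-alkylidene beta-lactone (the diketene type).

Which bonds change? C7-C2 forms and C3-O8 forms. C7-C3 drops to a single bond and C2-O8 drops to a single bond. The product holds a four-membered ring with an exocyclic alkene.

How high should the barrier be? The forecaster reasoned that the methoxy group would make C7 the nucleophilic end that attacks C2, but mistook the cause: C7 is nucleophilic because of the ketene's own polarisation, which pi donation from the methoxy group opposes. In the forecaster's view, that pairing should lower the barrier, and the ethyl and methyl groups near C2 should raise it somewhat.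

How far downhill should the step run? The forecaster reasoned that trading two cumulated double bonds for a new sigma bond and an ester linkage would outweigh the cost of the four-membered ring. The step should therefore be clearly downhill. The tetrasubstituted alkene and the lactone ring should keep the energy release from being very large.

Now the calculation. Energies are given in electronic energy at ωB97M-V/def2-TZVP//B3LYP-D3(BJ)/def2-SVP in the gas phase, unless something else is named, and a barrier is counted from the separated molecules. The saddle point of this step has a barrier in electronic energy above the separated molecules at ωB97M-V/def2-TZVP//B3LYP-D3(BJ)/def2-SVP in the gas phase that comes to 15.6 kcal/mol. The blind forecast of 22.0 kcal/mol for the barrier in electronic energy above the separated molecules at ωB97M-V/def2-TZVP//B3LYP-D3(BJ)/def2-SVP in the gas phase lies 6.4 kcal/mol over the calculated value.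

What happens to that barrier as the kind of energy changes? With zero-point energy included, the step has a barrier in electronic energy with zero-point energy above the separated molecules at ωB97M-V/def2-TZVP//B3LYP-D3(BJ)/def2-SVP in the gas phase that comes to 16.8 kcal/mol. The next quantity is the heat taken up at constant pressure in reaching the saddle point, with the thermal motion of the molecules counted in. On the enthalpy scale the step has a barrier in enthalpy above the separated molecules at ωB97M-V/def2-TZVP//B3LYP-D3(BJ)/def2-SVP in the gas phase that comes to 16.3 kcal/mol.

And free energy? Going from electronic energy to free energy (harmonic, 1 atm) at B3LYP-D3(BJ)/def2-SVP in the gas phase raises the barrier, counted from the separated molecules, by 13.7 kcal/mol. The harmonic treatment gives a barrier in free energy (harmonic, 1 atm) above the separated molecules at ωB97M-V/def2-TZVP//B3LYP-D3(BJ)/def2-SVP in the gas phase that comes to 29.3 kcal/mol. Treating the low modes after Grimme gives a barrier in free energy (low modes after Grimme, 1 atm) above the separated molecules at ωB97M-V/def2-TZVP//B3LYP-D3(BJ)/def2-SVP in the gas phase that comes to 30.1 kcal/mol.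

The standard state comes next. In the harmonic treatment the step has a barrier in free energy (harmonic, 1 M) above the separated molecules at ωB97M-V/def2-TZVP//B3LYP-D3(BJ)/def2-SVP in the gas phase that comes to 27.4 kcal/mol. With the low modes after Grimme it has a barrier in free energy (low modes after Grimme, 1 M) above the separated molecules at ωB97M-V/def2-TZVP//B3LYP-D3(BJ)/def2-SVP in the gas phase that comes to 28.2 kcal/mol.

Where does the step lead? The two sides show a reaction energy in electronic energy between the separate, relaxed molecules of the two sides at ωB97M-V/def2-TZVP//B3LYP-D3(BJ)/def2-SVP in the gas phase that comes to -41.1 kcal/mol. The blind forecast of -20.0 kcal/mol for the reaction energy in electronic energy between the separate, relaxed molecules of the two sides at ωB97M-V/def2-TZVP//B3LYP-D3(BJ)/def2-SVP in the gas phase lies 21.1 kcal/mol over the calculated value. The path has a reaction energy in electronic energy between the minima at the two ends of the path at ωB97M-V/def2-TZVP//B3LYP-D3(BJ)/def2-SVP in the gas phase that comes to -36.7 kcal/mol. The same two minima have a reaction energy in electronic energy between the minima at the two ends of the path at B3LYP-D3(BJ)/def2-SVP in the gas phase that comes to -33.4 kcal/mol.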